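`C[CH:9](O)[OH:8].[H]/[N:2]=[N:4]/[H]`

Bonds to track: H9-N4 forms and H8-N2 forms, while C9-H9 breaks and O8-H8 breaks. That is two bonds made and two broken. The whole step, with labels, is `C[CH:9](O)[OH:8].[H]/[N:2]=[N:4]/[H]>>C[C:9](O)=[O:8].[NH2:2][NH2:4]`.

Reading the structures: `C[CH:9](O)[OH:8]` carries H9 on C9 and H8 on O8, and O8 is attached to C9. The partner `[H]/[N:2]=[N:4]/[H]` has a double bond between N2 and N4, each nitrogen bearing one hydrogen already. H9 goes to N4 and H8 goes to N2. What stays behind is `C[C:9](=[O:8])O`, where C9-O8 rises to a double bond. The nitrogen partner ends as `[NH2:2][NH2:4]`, where N4-N2 drops to a single bond. At the saddle point the reacting atoms form a ring of six atoms: C9, H9, N4, N2, H8, O8.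

Note on method for later: the saddle point and the minima on both sides were optimised at B3LYP-D3(BJ)/def2-SVP in the gas phase. All other levels are single points on those geometries.

Questions I want answered. How high is the barrier at the geometry's own level? How does the number move when the level changes? What does the dispersion term do to it?

Convention for the energies: what follows is electronic energy at B3LYP-D3(BJ)/def2-SVP in the gas phase wherever nothing else is named, with each barrier counted from the separated molecules.

Shifts come before absolute values. Within the same basis set, at B3LYP-D3(BJ)/def2-SVP, in electronic energy, the D3(BJ) dispersion term lowers the barrier, counted from the separated molecules, by 3.4 kcal/mol. Next level in line: going from B3LYP-D3(BJ)/def2-SVP to M06-2X/def2-TZVP//B3LYP-D3(BJ)/def2-SVP, in electronic energy in the gas phase, raises the barrier, counted from the separated molecules, by 13.1 kcal/mol. For the remaining level, going from B3LYP-D3(BJ)/def2-SVP to ωB97M-V/def2-TZVP//B3LYP-D3(BJ)/def2-SVP, in electronic energy in the gas phase, raises the barrier, counted from the separated molecules, by 13.6 kcal/mol.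

Now the barriers themselves: on the geometries optimised at B3LYP-D3(BJ)/def2-SVP, the saddle point's and those of the minima on both sides, the barrier in electronic energy above the separated molecules in the gas phase comes to 14.3 kcal/mol at B3LYP-D3(BJ)/def2-SVP, 17.6 kcal/mol at B3LYP/def2-SVP, 27.4 kcal/mol at M06-2X/def2-TZVP and 27.9 kcal/mol at ωB97M-V/def2-TZVP.

Reaction energies, same order of levels. The geometry's own level gives a reaction energy in electronic energy between the separate, relaxed molecules of the two sides at B3LYP-D3(BJ)/def2-SVP in the gas phase that comes to -26.8 kcal/mol. With the dispersion term left out, the calculation finds a reaction energy in electronic energy between the separate, relaxed molecules of the two sides at B3LYP/def2-SVP//B3LYP-D3(BJ)/def2-SVP in the gas phase that comes to -27.2 kcal/mol. The third level in line yields a reaction energy in electronic energy between the separate, relaxed molecules of the two sides at M06-2X/def2-TZVP//B3LYP-D3(BJ)/def2-SVP in the gas phase that comes to -25.5 kcal/mol. The fourth level has a reaction energy in electronic energy between the separate, relaxed molecules of the two sides at ωB97M-V/def2-TZVP//B3LYP-D3(BJ)/def2-SVP in the gas phase that comes to -26.0 kcal/mol.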